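The bonds to be made and broken are read from the labels of `O=[C:6]=[CH:4]Cl.CC[C:2](C)=[C:3]=O>>CC[C@:2]1(C)[C:6](=O)[C@H:4](Cl)[C:3]1=O`. The step drawn here, read from left to right, is a [2+2] cycloaddition of two ketenes to a cyclobutane-1,3-dione. C4-C3 and C6-C2 are the two bonds that form, each between carbons of different molecules. No bond breaks outright. C4-C6 drops to a single bond, and C2-C3 drops to a single bond; these are the carbon-carbon double bonds of the two ketene units. The molecule carrying C4 and C6 is chloroketene, `O=[C:6]=[CH:4]Cl`: C6 is its ketene carbonyl carbon, double-bonded to oxygen as well as to C4, and C4 carries one hydrogen and one chlorine. The molecule carrying C2 and C3 is ethylmethylketene, `CC[C:2](C)=[C:3]=O`: C3 is its ketene carbonyl carbon, double-bonded to oxygen as well as to C2, and C2 carries a methyl group and an ethyl group, with no hydrogen. Each new bond joins the substituted end of one ketene to the carbonyl carbon of the other: C4, with its chlorine, is joined to C3, and C2, with its two alkyl groups, is joined to C6. The two carbon-oxygen double bonds stand in reactants and product alike. The product `CC[C@:2]1(C)[C:6](=O)[C@H:4](Cl)[C:3]1=O` holds a new four-membered ring of C2, C6, C4 and C3, in which C3 and C6 are ketone carbons, C2 is a quaternary carbon, and C4 bears hydrogen and chlorine. It is drawn as a single stereoisomer, with a defined configuration at C2 and at C4. The geometries come from B3LYP-D3(BJ)/def2-SVP; the barriers, electronic energies in the gas phase, count from the separated molecules. This step's barrier is 16.8 kcal/mol at B3LYP-D3(BJ)/def2-SVP and 19.3 kcal/mol at B3LYP-D3(BJ)/def2-TZVP: it moves by +2.5 kcal/mol. Of its class 99 steps are computed alike: for them that move has a median of +3.0 kcal/mol, and eight of ten lie between +1.7 kcal/mol and +4.0 kcal/mol: this step lies inside that span. What to allow for on a next step of this class computed alike: 1.3 kcal/mol around the barrier at B3LYP-D3(BJ)/def2-SVP with the class's median added, as in eight of ten or more of these steps. Held against this step: the sum, 19.8 kcal/mol, lies 0.5 kcal/mol from the barrier at B3LYP-D3(BJ)/def2-TZVP, 19.3 kcal/mol: inside the allowance.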